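`Fc1cc(F)cc([C:5]2(c3cc(F)cc(F)c3)[N:3]=[N:2][CH2:7][S:4]2)c1`

What has to be known first? Only what the drawing shows. C5 carries two aryl rings, each with fluorine at both meta positions, and it is bonded to S4 and N3. C7 is a plain methylene between S4 and N2. The ring as drawn has five members: one sulfur, two nitrogens and two carbons. The reaction is `Fc1cc(F)cc([C:5]2(c3cc(F)cc(F)c3)[N:3]=[N:2][CH2:7][S:4]2)c1>>Fc1cc(F)cc([C-:5](c2cc(F)cc(F)c2)[S+:4]=[CH2:7])c1.[N:3]#[N:2]`. The step drawn here, read from left to right, is a loss of dinitrogen from a 2,5-dihydro-1,3,4-thiadiazole to a reactive thiocarbonyl ylide, which goes on to a thiirane in the Barton-Kellogg olefination. Which bonds go? C7-N2 and N3-C5 break, C7-S4 rises to a double bond, and N2 and N3 leave as dinitrogen.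

What should the structures lead one to anticipate? One would expect the two fluorinated rings to stabilise the carbanion-like end of the ylide at C5 and to weaken N3-C5 preferentially. The forecaster reasoned that the very stable triple bond of dinitrogen would drive the step downhill. It judged that the loss of two carbon-nitrogen sigma bonds would be balanced against one new nitrogen pi bond and new sulfur-carbon pi character. The forecaster concluded that the barrier would be that of a thermally labile azo heterocycle, and that the reaction would be clearly exothermic.

A barrier means nothing until its terms are fixed: barriers are counted from the reactant at its lowest located minimum; unless something else is named they are given in electronic energy, in the gas phase, at ωB97M-V/def2-TZVP//B3LYP-D3(BJ)/def2-SVP. How high is the climb? The calculation gives a 24.9 kcal/mol barrier in electronic energy above the reactant at its lowest located minimum at ωB97M-V/def2-TZVP//B3LYP-D3(BJ)/def2-SVP in the gas phase. The blind forecast of 27.0 kcal/mol for the barrier in electronic energy above the reactant at its lowest located minimum at ωB97M-V/def2-TZVP//B3LYP-D3(BJ)/def2-SVP in the gas phase was 2.1 kcal/mol too high.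

Is electronic energy the right quantity to quote? With zero-point energy included, the saddle point stands at a 22.5 kcal/mol barrier in electronic energy with zero-point energy above the reactant at its lowest located minimum at ωB97M-V/def2-TZVP//B3LYP-D3(BJ)/def2-SVP in the gas phase. The enthalpy brings a 22.8 kcal/mol barrier in enthalpy above the reactant at its lowest located minimum at ωB97M-V/def2-TZVP//B3LYP-D3(BJ)/def2-SVP in the gas phase. Harmonic free energy brings a 23.0 kcal/mol barrier in free energy (harmonic, 1 atm) above the reactant at its lowest located minimum at ωB97M-V/def2-TZVP//B3LYP-D3(BJ)/def2-SVP in the gas phase. Treating the low modes after Grimme yields a 22.5 kcal/mol barrier in free energy (low modes after Grimme, 1 atm) above the reactant at its lowest located minimum at ωB97M-V/def2-TZVP//B3LYP-D3(BJ)/def2-SVP in the gas phase.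

One convention remains to be checked. For a dissolved species, the standard state is the fixed reference concentration at which its free energy is quoted, in place of the reference pressure of a gas. On that footing the harmonic treatment yields a 23.0 kcal/mol barrier in free energy (harmonic, 1 M) above the reactant at its lowest located minimum at ωB97M-V/def2-TZVP//B3LYP-D3(BJ)/def2-SVP in the gas phase. The low-mode treatment yields a 22.5 kcal/mol barrier in free energy (low modes after Grimme, 1 M) above the reactant at its lowest located minimum at ωB97M-V/def2-TZVP//B3LYP-D3(BJ)/def2-SVP in the gas phase.

How much depends on the method? With the saddle point and the minima on both sides kept as optimised at B3LYP-D3(BJ)/def2-SVP, the barrier in electronic energy above the reactant at its lowest located minimum in the gas phase comes to 19.6 kcal/mol at B3LYP-D3(BJ)/def2-SVP, 15.4 kcal/mol at B3LYP-D3(BJ)/def2-TZVP, 22.4 kcal/mol at M06-2X/def2-TZVP, 21.8 kcal/mol at PBE0-D3(BJ)/def2-TZVP and 24.9 kcal/mol at ωB97M-V/def2-TZVP. Set against the geometry's own level, going from B3LYP-D3(BJ)/def2-SVP to B3LYP-D3(BJ)/def2-TZVP//B3LYP-D3(BJ)/def2-SVP, in electronic energy in the gas phase, lowers the barrier, counted from the reactant at its lowest located minimum, by 4.2 kcal/mol. In the same comparison, going from B3LYP-D3(BJ)/def2-SVP to M06-2X/def2-TZVP//B3LYP-D3(BJ)/def2-SVP, in electronic energy in the gas phase, raises the barrier, counted from the reactant at its lowest located minimum, by 2.8 kcal/mol. Likewise, going from B3LYP-D3(BJ)/def2-SVP to PBE0-D3(BJ)/def2-TZVP//B3LYP-D3(BJ)/def2-SVP, in electronic energy in the gas phase, raises the barrier, counted from the reactant at its lowest located minimum, by 2.2 kcal/mol.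

And what of a surrounding medium? Going from the gas phase to a conductor-like polarizable continuum model of toluene at B3LYP-D3(BJ)/def2-SVP, in electronic energy, moves the barrier, counted from the reactant at its lowest located minimum, by 0.8 kcal/mol, which counts as about the same. Going from the gas phase to the SMD (solvation model based on density) continuum model of toluene at B3LYP-D3(BJ)/def2-SVP, in electronic energy, raises the barrier, counted from the reactant at its lowest located minimum, by 1.6 kcal/mol. Going from the gas phase to a conductor-like polarizable continuum model of acetonitrile at B3LYP-D3(BJ)/def2-SVP, in electronic energy, raises the barrier, counted from the reactant at its lowest located minimum, by 1.3 kcal/mol. Going from the gas phase to the SMD (solvation model based on density) continuum model of acetonitrile at B3LYP-D3(BJ)/def2-SVP, in electronic energy, raises the barrier, counted from the reactant at its lowest located minimum, by 2.3 kcal/mol.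

Where does the step lead? The path ends at a reaction energy in electronic energy between the minima at the two ends of the path at ωB97M-V/def2-TZVP//B3LYP-D3(BJ)/def2-SVP in the gas phase that comes to -2.7 kcal/mol. The geometry's own level has a reaction energy in electronic energy between the minima at the two ends of the path at B3LYP-D3(BJ)/def2-SVP in the gas phase that comes to -1.3 kcal/mol. The separated products show a reaction energy in electronic energy between the separate, relaxed molecules of the two sides at ωB97M-V/def2-TZVP//B3LYP-D3(BJ)/def2-SVP in the gas phase that comes to -0.6 kcal/mol. The blind forecast of -14.0 kcal/mol for the reaction energy in electronic energy between the separate, relaxed molecules of the two sides at ωB97M-V/def2-TZVP//B3LYP-D3(BJ)/def2-SVP in the gas phase was 13.4 kcal/mol too low.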